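Study notes on this step, for later. Start with what sits on the reacting atoms. The ring `C[c:6]1nc[cH:8][n:7][n:9]1` has six atoms, three of them nitrogen. C6 carries the methyl group and has N9 on one side and the third ring nitrogen on the other. C8 carries a hydrogen and has N7 on one side and the ring's unlabelled carbon on the other. N7 and N9 are bonded to each other, and C6 and C8 stand opposite each other across the ring. The alkyne `[CH:3]#[C:2]Br` has two carbons: C2 carries the bromine and C3 a hydrogen.

With labels, the step is `C[c:6]1nc[cH:8][n:7][n:9]1.Br[C:2]#[CH:3]>>C[c:6]1nc[cH:8][c:2](Br)[cH:3]1.[N:7]#[N:9]`. Two bonds form and two break. Reading across the arrow, C6-C3 forms and C8-C2 forms, which places the bromine-bearing C2 next to C8 and C3 next to C6. C6-N9 breaks and N7-C8 breaks, and N7 and N9 leave the ring as `N#N`. What remains is `Cc1cc(Br)ccn1`. Its ring has six atoms, one of them nitrogen.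

As drawn, from left to right, this step is a Diels-Alder reaction of a triazine or pyridazine with an alkyne in which dinitrogen leaves in the same kinetic step. From the saddle point the path followed at this level leads down to the aromatic ring and dinitrogen and passes the bicyclic adduct's geometry without stopping at a minimum.

For all numbers from here on, energies are given in electronic energy at B3LYP-D3(BJ)/def2-SVP in the gas phase and a barrier is counted from the complex of the two partners, unless something else is named. And for the bonds, the charges are IAO charges and the bond orders are of Wiberg's kind, in the IAO basis.

The atoms to look at are the pairs C6 and C3, C8 and C2, with the ring bonds C6-N9 and N7-C8 beside them. 2% of the way along the stretch of the path in which the bonds change, the electronic energy at B3LYP-D3(BJ)/def2-SVP in the gas phase lies 18.5 kcal/mol above the complex of the two partners; C6-C3 measures 2.45 Å (bond order 0.10), C8-C2 measures 2.51 Å (0.09), C6-N9 measures 1.35 Å (1.35), N7-C8 measures 1.34 Å (1.43).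

Where does the transition state lie? The transition state lies at 16% of the stretch of the path in which the bonds change. The saddle point carries a barrier that comes to 26.0 kcal/mol in electronic energy above the complex of the two partners at B3LYP-D3(BJ)/def2-SVP in the gas phase. Next to it, for comparison, stands a barrier that comes to 28.3 kcal/mol in electronic energy above the complex of the two partners at ωB97M-V/def2-TZVP//B3LYP-D3(BJ)/def2-SVP in the gas phase.

How far have the four bonds come at that saddle point? Early or late is judged here by the bond orders: on average the four forming and breaking bonds have come 19% of their way at the transition state (early under 40%, late over 60%), which makes it early; the place on the way, in per cent of the stretch, is a second measure.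

Do the new bonds C6-C3 and C8-C2 change together or one after the other? Along the path C8-C2 and C6-C3 change together. And how do the two ring bonds stand at the transition state? At the transition state, C6-N9 and N7-C8 are about equally far along.

How do the breaking bonds relate to the forming ones? Along the path C6-C3 changes before C6-N9, and along the path C6-C3 changes before N7-C8. Likewise, along the path C6-N9 lags behind C8-C2, and along the path N7-C8 lags behind C8-C2. The path runs in two stages through a single transition state, with no minimum between them.

Then the same four bonds once more: C6-C3, C8-C2, C6-N9 and N7-C8. 24% of the way along the stretch of the path in which the bonds change, the electronic energy at B3LYP-D3(BJ)/def2-SVP in the gas phase lies 19.9 kcal/mol above the complex of the two partners; C6-C3 measures 2.03 Å (bond order 0.56), C8-C2 measures 1.99 Å (0.58), C6-N9 measures 1.42 Å (1.08), N7-C8 measures 1.41 Å (1.13).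

The point at 24% of that stretch is not the path's end: its energy stands 122.1 kcal/mol above the minimum at the product end of the path. The step as a whole has a reaction energy of -102.2 kcal/mol in electronic energy between the minima at the two ends of the path at B3LYP-D3(BJ)/def2-SVP in the gas phase.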